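`N#CC[C@@H:4]1[CH2:5][C@H:7]2[CH:8]=[CH:6][C@@H:11]1[CH:10]=[CH:1]2>>N#CC[CH:4]=[CH2:5].[cH:7]1[cH:8][cH:6][cH:11][cH:10][cH:1]1`

`N#Cc1ccc([C@@H:4]2[CH2:5][C@H:7]3[CH:8]=[CH:6][C@@H:11]2[CH:10]=[CH:1]3)cc1>>N#Cc1ccc([CH:4]=[CH2:5])cc1.[cH:7]1[cH:8][cH:6][cH:11][cH:10][cH:1]1`

One class holds both reactions shown: taken from left to right as drawn, either one is a retro-Diels-Alder loss of an alkene from a bicyclooctadiene to an arene.

The group on C4 is the single change between the two structures: a cyanomethyl group in the cyanomethyl member, a 4-cyanophenyl group in the 4-cyanophenyl member. The left-hand side of each reaction holds one bicyclic molecule. Its bridgehead atoms are C7, joined to C5, C8 and C1, and C11, joined to C4, C6 and C10; C4-C5, C8-C6 and C10-C1 complete the three bridges, and C8-C6 and C10-C1 are double bonds. The right-hand side holds two molecules: an alkene made up of C4 and C5, with the group on C4, and benzene, whose ring runs through C7, C8, C6, C11, C10 and C1. The bond changes are the same in both members. C7-C5 and C11-C4 break. C4-C5 rises to a double bond. C7-C8, C7-C1, C6-C11 and C11-C10 gain double-bond character, and C8-C6 and C10-C1, drawn double on the left, are bonds of the benzene ring on the right. The group sits directly on an atom whose bonds change: on the left on C4, which holds the bond to C11, and on the right on C4 of the new double bond. In the cyanomethyl member a methylene carbon stands between C4 and the cyano group; in the 4-cyanophenyl member an aryl ring stands between them, with C4 and the cyano group para to each other.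

A difference of 1.0 kcal/mol or less is too close to call; above that, the lower reaction energy is the more negative or less positive one; only the level changes; the reaction energies stay electronic and in the gas phase; right-hand side less left-hand side, taken between the separate, relaxed molecules of the two sides: that is either member's reaction energy; the four numbers rest on the structures optimised at B3LYP-D3(BJ)/def2-SVP. The reaction energies at M06-2X/def2-TZVP are -2.8 kcal/mol (the cyanomethyl member) and -6.6 kcal/mol (the 4-cyanophenyl member); the difference comes to 3.8 kcal/mol, and the lower value belongs to the 4-cyanophenyl member. For the reaction energy at ωB97M-V/def2-TZVP the calculation returns 0.6 kcal/mol for the cyanomethyl member and -2.6 kcal/mol for the 4-cyanophenyl member, so that the 4-cyanophenyl member lies 3.2 kcal/mol lower. The 4-cyanophenyl member's reaction energy less the cyanomethyl member's equals the energy of an exchange on paper, in which the 4-cyanophenyl member's reaction runs forwards and the cyanomethyl member's backwards. The shifts from M06-2X/def2-TZVP to ωB97M-V/def2-TZVP are +3.4 kcal/mol (the cyanomethyl member) and +4.0 kcal/mol (the 4-cyanophenyl member); the difference was -3.8 kcal/mol and becomes -3.2 kcal/mol: a change of 0.6 kcal/mol. The count for this class covers 130 pairs built from 110 reactions: this change of level shifts a reaction energy by 3.3 kcal/mol and the difference within a pair by 0.1 kcal/mol, median sizes; in eight pairs out of ten the difference changes by at most 0.5 kcal/mol; ranking is possible at M06-2X/def2-TZVP for 66 pairs: at ωB97M-V/def2-TZVP the ranking comes out the same in 62, opposite in none, too close to call in 4; this pair was itself counted for the class. In the case of one more pair from this class, carry the difference at M06-2X/def2-TZVP over unchanged; eight times out of ten the difference at ωB97M-V/def2-TZVP lies within 0.5 kcal/mol of that; the ranking is kept in 62 of 66 ranked pairs; single reaction energies are shifted at least twice as much, 3.3 kcal/mol against 0.1 kcal/mol in the median; the counts compare one setting with the other and give no verdict on either level. This pair: a change of 0.6 kcal/mol in the difference, outside the 0.5 kcal/mol that covers eight pairs in ten; the 4-cyanophenyl member stays the lower member, at M06-2X/def2-TZVP and at ωB97M-V/def2-TZVP.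

How often such an estimate holds was counted on some computed cases of the class; for further cases it may hold less often.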